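`Br/[CH:9]=[CH:1]/[CH:8]=[CH2:7].C[C:2](C=O)=[CH2:6]`

Six atoms make up the ring in which the bonds change: C9, C1, C8, C7, C6 and C2. The step as drawn is `Br/[CH:9]=[CH:1]/[CH:8]=[CH2:7].C[C:2](C=O)=[CH2:6]>>C[C@@:2]1(C=O)[C@@H:9](Br)[CH:1]=[CH:8][CH2:7][CH2:6]1`. As drawn, from left to right, this step is a Diels-Alder reaction. Reading the drawing: C7-C6 forms and C9-C2 forms, and these two new bonds close the ring. C9 carries the bromine, and C2 carries the methyl group and the formyl group. C8-C1 rises to a double bond, while C7-C8, C1-C9 and C6-C2 each drops to a single bond. The transition state here is exo, with formyl as the reference group, and s-cis.

One saddle point, then, and two questions for later me. How high is it? And what becomes of that height as each term joins the energy?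

Fix the frame before any number: the setting, unless another is named: electronic energy, ωB97M-V/def2-TZVP//B3LYP-D3(BJ)/def2-SVP, the gas phase, with a barrier measured from the separated molecules. Starting from the bare electronic energy, the step has a barrier of 19.1 kcal/mol above the separated molecules, in electronic energy at ωB97M-V/def2-TZVP//B3LYP-D3(BJ)/def2-SVP in the gas phase.

Zero-point energy is the first term to join, and this kind of energy gives a barrier of 20.9 kcal/mol above the separated molecules, in electronic energy with zero-point energy at ωB97M-V/def2-TZVP//B3LYP-D3(BJ)/def2-SVP in the gas phase. The same comparison on the geometry level reads like this: the barrier, counted from the separated molecules, rises by 1.8 kcal/mol when electronic energy with zero-point energy takes the place of electronic energy at B3LYP-D3(BJ)/def2-SVP in the gas phase.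

Enthalpy is the next rung, with a barrier of 20.1 kcal/mol above the separated molecules, in enthalpy at ωB97M-V/def2-TZVP//B3LYP-D3(BJ)/def2-SVP in the gas phase. Its comparison: the barrier, counted from the separated molecules, moves by 1.0 kcal/mol when enthalpy takes the place of electronic energy at B3LYP-D3(BJ)/def2-SVP in the gas phase: the two values count as about the same.

Now free energy. The free energy of activation is the free-energy difference between the saddle point and the separated reactants in their standard state. In its harmonic form, the calculation arrives at a barrier of 34.1 kcal/mol above the separated molecules, in free energy (harmonic, 1 atm) at ωB97M-V/def2-TZVP//B3LYP-D3(BJ)/def2-SVP in the gas phase. On the geometry level, the barrier, counted from the separated molecules, rises by 15.0 kcal/mol when free energy (harmonic, 1 atm) takes the place of electronic energy at B3LYP-D3(BJ)/def2-SVP in the gas phase.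

Then the low modes. Treated after Grimme, they give a barrier of 34.7 kcal/mol above the separated molecules, in free energy (low modes after Grimme, 1 atm) at ωB97M-V/def2-TZVP//B3LYP-D3(BJ)/def2-SVP in the gas phase. Alongside that, the barrier, counted from the separated molecules, rises by 15.6 kcal/mol when free energy (low modes after Grimme, 1 atm) takes the place of electronic energy at B3LYP-D3(BJ)/def2-SVP in the gas phase.

The standard state is the final item. The harmonic treatment now comes to a barrier of 32.2 kcal/mol above the separated molecules, in free energy (harmonic, 1 M) at ωB97M-V/def2-TZVP//B3LYP-D3(BJ)/def2-SVP in the gas phase, and the barrier, counted from the separated molecules, rises by 13.1 kcal/mol when free energy (harmonic, 1 M) takes the place of electronic energy at B3LYP-D3(BJ)/def2-SVP in the gas phase. With the low modes after Grimme, the step has a barrier of 32.8 kcal/mol above the separated molecules, in free energy (low modes after Grimme, 1 M) at ωB97M-V/def2-TZVP//B3LYP-D3(BJ)/def2-SVP in the gas phase, and the barrier, counted from the separated molecules, rises by 13.7 kcal/mol when free energy (low modes after Grimme, 1 M) takes the place of electronic energy at B3LYP-D3(BJ)/def2-SVP in the gas phase.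

Where does the step lead? The path has a -39.0 kcal/mol reaction energy between the minima at the two ends of the path, in electronic energy at B3LYP-D3(BJ)/def2-SVP in the gas phase. It also has a -42.9 kcal/mol reaction energy between the minima at the two ends of the path, in electronic energy at ωB97M-V/def2-TZVP//B3LYP-D3(BJ)/def2-SVP in the gas phase.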